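How high is the barrier when an amide on an aromatic amine turns about its carbon-nitrogen bond? The energies and geometries stem from the neural network potential OrbMol v2. Take the drawings in turn, beginning with `[NH:2]([C:6]([c:3]1cc([N+]([O-])=O)ccc1)=[O:5])[c:4]1ncc(cc1Br)Br`, molecule A. Here C6 carries O5 and joins a nitrophenyl ring at C3, while N2 carries H2 and joins a pyridine ring at C4. That pyridine has a ring nitrogen on one side of C4 and a bromine-bearing carbon on the other, with a second bromine further round. At the start H2 of molecule A stands on the side of O5, and at the end C4 does. C6-N2 of molecule A moves from 1.39 Å through 1.45 Å at the saddle to 1.39 Å. N2-C4 of molecule A turns as well on the way, and C6-C3 of molecule A turns as well on the way.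

Next comes `[c:9]1(ccccc1O)[NH:11][C:8](=[O:7])[C@H]1c2ccccc2CCN1C(c1ccc(Cl)cc1)=O`, molecule B. C8 carries O7 and hangs on the ring carbon beside the nitrogen of a tetrahydroisoquinoline, and that nitrogen bears a chlorobenzoyl group. N11 carries H11 and joins a phenol ring at C9, with the hydroxyl on the carbon next to C9. C9 and H11 of molecule B trade places: C9 is on the side of O7 at the start, H11 at the end. At the transition state C8-N11 of molecule B comes to 1.44 Å; it is 1.36 Å at the start and 1.36 Å at the end. The group joined through N11-C9 of molecule B turns as well.

Last is `c1(nc[c:14](cc1)[NH:15][C:13](=[O:17])c1csc([n:12]1)Cc1c(cccc1Cl)Cl)OC`, molecule C. C13 carries O17 and sits on a thiazole carbon bonded to the ring atom N12, and a methylene bridge links the far side of that thiazole to a dichlorophenyl ring. N15 carries H15 and joins a methoxypyridine ring at C14. At the start C14 of molecule C stands on the side of O17, and at the end H15 does. C13-N15 of molecule C reads 1.44 Å in the transition structure, against 1.36 Å at the start and 1.37 Å at the end. The distance H15···N12 of molecule C is 2.2 Å at the start, 3.5 Å in the transition structure and 3.9 Å at the end. The group joined through C14-N15 of molecule C turns as well.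

Each shows a turn about the carbon-nitrogen bond of an N-aryl amide. How do the three barriers rank? The potential approximates ωB97M-V with def2-TZVPD. Each path runs from the starting minimum over the saddle point to a second minimum. Gas-phase electronic energy is meant, measured from the starting minimum. The first path gives an 8.4 kcal/mol barrier for molecule A. One starting conformer of each molecule was followed. The second minimum of molecule A sits 1.4 kcal/mol above the first. The second path crosses a saddle point 14.6 kcal/mol above the start for molecule B, and the end minus the start of molecule B comes to 0.9 kcal/mol, and the two count as level. A single transition state was found per molecule, and more may exist. The third path crosses a saddle point 21.1 kcal/mol above the start for molecule C, and the step of molecule C ends 4.7 kcal/mol above its start. These molecules differ in more than the groups beside the axis. Now set the three side by side. From the lowest barrier to the highest the order is molecule A, molecule B, molecule C.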